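`CC(=O)[N-:6][N+:5](C)=[CH2:1].Fc1ccc([C:3]#[CH:2])cc1>>CC(=O)[N:6]1[N:5](C)[CH2:1][CH:2]=[C:3]1c1ccc(F)cc1`

`CC(=O)[N-:6][N+:5](C)=[CH2:1].COB(OC)[C:3]#[CH:2]>>COB(OC)[C:3]1=[CH:2][CH2:1][N:5](C)[N:6]1C(C)=O`

As drawn, from left to right, either reaction is a 1,3-dipolar cycloaddition of an azomethine imine to an alkyne.

One swap and nothing beyond it: the substituent on C3 of the alkyne is a 4-fluorophenyl group in the 4-fluorophenyl member and a dimethoxyboryl group in the dimethoxyboryl member. The azomethine imine is the same molecule in both. Its reacting chain runs through C1, N5 and N6. C1 is a methylene end double-bonded to N5; N5 carries a methyl group and the formal positive charge; N6 carries an acetyl group and the formal negative charge. In the alkyne, C2 is the terminal carbon, still bearing its hydrogen, and C3 is the internal carbon.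

In both members two bonds form, C1-C2 and N6-C3, and none breaks as drawn. C1-N5 drops to a single bond and C2-C3 drops to a double bond.

The changed group sits directly on C3, an atom that gains a bond. In the 4-fluorophenyl member a ring carbon is attached to C3, with the fluorine para to that carbon. In the dimethoxyboryl member a boron atom is attached to C3, and that boron carries two methoxy groups.

Each product is a neutral five-membered ring of N6, N5, C1, C2 and C3, with the two nitrogens adjacent and the ring double bond between C2 and C3. The methyl group stays on N5, the acetyl group on N6, and the changed group on C3, next to N6.

Gaps of 1.0 kcal/mol or less are left uncalled; one set of geometries, from the gas phase, serves both media; the kind of energy and the level stay the same throughout: electronic energy, at B3LYP-D3(BJ)/def2-SVP; both members' barriers are counted from the separated molecules.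

The 4-fluorophenyl member's barrier stands at 5.9 kcal/mol and the dimethoxyboryl member's at 2.1 kcal/mol in the gas phase; between the two lies a gap of 3.8 kcal/mol, the dimethoxyboryl member being the lower.

In a conductor-like polarizable continuum model of acetonitrile the calculation gives 7.8 kcal/mol for the 4-fluorophenyl member and 5.0 kcal/mol for the dimethoxyboryl member: the dimethoxyboryl member has the lower barrier, by 2.8 kcal/mol.

Going from the gas phase to the conductor-like model of acetonitrile, the barrier of the 4-fluorophenyl member moves by +1.9 kcal/mol, that of the dimethoxyboryl member by +2.9 kcal/mol: the gap (the dimethoxyboryl member's barrier less the 4-fluorophenyl member's) goes from -3.8 kcal/mol to -2.8 kcal/mol and so moves by 1.0 kcal/mol.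

With 150 pairs of 171 reactions of this class counted, barriers move by 3.3 kcal/mol in the median, gaps by 0.6 kcal/mol, each taken without its sign; in eight of ten pairs the gap moves by 1.2 kcal/mol at most; of the 104 pairs with a called gap in the gas phase the order is the same in the conductor-like model of acetonitrile for 83, the other way round for none and too close to call for 21; this pair is among those counted.

Where a further pair of the class comes in, the gap in the gas phase stands for the gap in the conductor-like model of acetonitrile, give or take 1.2 kcal/mol in eight cases of ten; against a gap's 0.6 kcal/mol, a barrier's own median move is 3.3 kcal/mol: twice as much or more; how true the continuum model is lies outside these numbers.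

Worked on this pair: a move of 1.0 kcal/mol, within the allowance of 1.2 kcal/mol; the pair's order holds: the dimethoxyboryl member has the lower barrier in the gas phase and in the conductor-like model of acetonitrile.

How often such an estimate holds was counted on some computed cases of the class; for further cases it may hold less often.

Outside that comparison, on the same geometries, the more reliable ωB97M-V/def2-TZVP gives gas-phase barriers of 12.4 kcal/mol for the 4-fluorophenyl member and 9.5 kcal/mol for the dimethoxyboryl member.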